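Two molecules, one new ring. The forecaster thought first of a dipole meeting an alkyne. Let me set the names before I follow that thought: partner A is `C[N-:7][N+:2]#[C:6]C(F)(F)F`, which bears N2, C6 and N7, and partner B is `[CH:3]#[C:4]OC`, which bears C3 and C4.

I read the structures as drawn. C6 bears the trifluoromethyl group. N7 bears a methyl group and the formal negative charge. N2 sits between them with the formal positive charge. On the alkyne, C4 bears the methoxy group and C3 bears a hydrogen. The bond C6-C3 forms. The bond N7-C4 forms. The product is a ring of five atoms as drawn.

Now the forecaster's reasoning. The forecaster reasoned that the trifluoromethyl group would pull down the empty orbital of the dipole. It reasoned that the methoxy group would push up the filled orbital of the alkyne and gather its density on the terminal carbon. The forecaster argued that the empty orbital of the dipole should be biggest at its carbon end. The carbon-carbon contact was expected to be the tighter one, and the nitrogen-carbon contact was expected to stay longer. On the energy, the forecaster thought that a reactive dipole with a good electronic match should meet only a small electronic climb. It reasoned that joining two molecules into one would add an entropic cost in free energy. The forecaster concluded that a strongly exergonic ring closure should put the saddle point close to the reactants, with both new bonds still long.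

I go to the geometry. I start with the carbon-carbon contact. The optimised saddle point has C6-C3 at 2.44 Å at the transition state. On that distance, the forecast of 2.18 Å for C6-C3 came out 0.26 Å too short. Next, the contact at nitrogen. There the structure shows N7-C4 at 2.38 Å. The forecast of 2.50 Å for N7-C4 came out 0.12 Å too long, which counts as a hit. The guess that the carbon-carbon contact would be the tighter one did not hold: C6-C3 is slightly longer than N7-C4.

What moves at the saddle point? The vibrational analysis shows a single imaginary frequency of 301i cm-1. Within that mode, C6-C3 makes up 53% of the stretching of the two forming bonds in the imaginary mode.

How far have the bonds come? I need a convention: the bond orders are of Wiberg's kind, in the IAO basis and the charges are IAO charges, at B3LYP-D3(BJ)/def2-SVP. With it, the bond order of C6-C3 at the transition state, 0.18, and that of N7-C4, 0.16, are about the same. In terms of progress, on average the two forming bonds stand at 13% of their change in bond order at the transition state. As for where the saddle point lies on the path, the blind forecast that the transition state would be early holds: the saddle point is early.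

I look at the orbitals next. Between the two partners, the gap from the HOMO of partner A to the LUMO of partner B at B3LYP-D3(BJ)/def2-SVP, 8.4 eV, is larger than the gap from the HOMO of partner B to the LUMO of partner A at B3LYP-D3(BJ)/def2-SVP, 5.2 eV. The shift of charge between them is the next thing to ask about: partner A has given up 0.03 e of charge at the transition state.

Now the energies. I fix the terms: what follows is free energy (low modes after Grimme, 1 M) at ωB97M-V/def2-TZVP on geometries from B3LYP-D3(BJ)/def2-SVP in the gas phase wherever nothing else is named, with each barrier counted from the separated molecules. I begin with the split of the electronic climb. Here the 9.5 kcal/mol of electronic energy to distort partner A, the 4.7 kcal/mol of electronic energy to distort partner B and the electronic interaction energy of -10.4 kcal/mol between them add up to the barrier of 3.8 kcal/mol in electronic energy above the separated molecules at B3LYP-D3(BJ)/def2-SVP in the gas phase.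

Then the other side of the reaction. The calculation gives a reaction energy of -109.2 kcal/mol in free energy (low modes after Grimme, 1 M) between the separate, relaxed molecules of the two sides at ωB97M-V/def2-TZVP//B3LYP-D3(BJ)/def2-SVP in the gas phase.

That leaves the climb in free energy. It comes out as a 19.1 kcal/mol barrier in free energy (low modes after Grimme, 1 M) above the separated molecules at ωB97M-V/def2-TZVP//B3LYP-D3(BJ)/def2-SVP in the gas phase. Against this number, the blind forecast of 16.0 kcal/mol for the barrier in free energy (low modes after Grimme, 1 M) above the separated molecules at ωB97M-V/def2-TZVP//B3LYP-D3(BJ)/def2-SVP in the gas phase came out 3.1 kcal/mol too low.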